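I start with the reactant, `C[CH:9](O)[CH:5](O)[CH:6](N)[O:3]O`. C9 carries a methyl group and a hydroxyl group and is bonded to C5. C5 carries a hydroxyl group and is bonded to C6. C6 carries the amino group and O3, the inner oxygen of the hydroperoxy group.

Now the product, `C[CH:9](O)[CH:6](N)[CH:5](O)[O:3]O`. Here C9 is bonded to C6, and O3 sits on C5. The C5 to C6 link is drawn on both sides, so I leave it alone. I write the changes down. C6-C9 forms. C5-O3 forms. C5-C9 breaks. C6-O3 breaks. Two groups on neighbouring carbons trade places. The reacting atoms C9, C5, C6 and O3 form a ring of four atoms at the transition state.

I have nothing computed for this case yet. What can related reactions tell me?

The members of the class share this much: C6-C9 and C5-O3 form, and C5-C9 and C6-O3 break, from one reactant molecule, in the RGD1 data set, computed anew at B3LYP-D3(BJ)/def2-SVP. Nothing else is shared by rule. The numbers of the class are counted over the 57 reactions of this class from the RGD1 data set that we have computed anew, each with a path of our own that joins its two ends.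

Lengths come before energies. How stretched are the four bonds at the saddle points of the class? I note a 90th-percentile C6-C9 length of 2.33 Å at the transition states of the class, a 90th-percentile C5-C9 length of 2.37 Å and a 10th-percentile C6-O3 length of 1.93 Å.

Then I go through this reaction bond by bond. For the new carbon-carbon bond, the class card's estimate of 2.15 Å for C6-C9 at the transition state, made without this reaction, came out 0.14 Å too short. For the new carbon-oxygen bond, the class card's estimate of 2.39 Å for C5-O3 at the transition state, made without this reaction, came out 0.16 Å too long. For the old carbon-carbon bond, the class card's estimate of 2.23 Å for C5-C9 at the transition state, made without this reaction, came out 0.15 Å too long. For the old carbon-oxygen bond, the class card's estimate of 2.17 Å for C6-O3 at the transition state, made without this reaction, came out 0.43 Å too short. The optimised saddle point itself has C6-C9 at 2.29 Å and C5-O3 at 2.23 Å and C5-C9 at 2.08 Å and C6-O3 at 2.60 Å at the transition state.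

How far has each bond changed there? I fix the measure: the bond orders are of Wiberg's kind, in the IAO basis, at B3LYP-D3(BJ)/def2-SVP. Between the two breaking bonds, at the transition state, C6-O3 is further along than C5-C9. Against the forming bonds, at the transition state, C5-C9 is further along than C6-C9, and C5-C9 is further along than C5-O3 at the transition state. Where on the path does the saddle point lie? By the calculation, this is a central transition state.

Now the energies. I state the convention once: energies are given in electronic energy at ωB97M-V/def2-TZVP//B3LYP-D3(BJ)/def2-SVP in the gas phase, unless something else is named, and a barrier is counted from the minimum at the reactant end of the path.

What is my anchor? The card offers a median barrier of the class of 86.7 kcal/mol in electronic energy above the minimum at the reactant end of the path. Toward the upper end stands a 90th-percentile barrier of the class of 93.4 kcal/mol.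

How high does the card place this reaction? Here the class card's estimate of 86.7 kcal/mol for the barrier in electronic energy above the minimum at the reactant end of the path at ωB97M-V/def2-TZVP//B3LYP-D3(BJ)/def2-SVP in the gas phase, made without this reaction, came out 4.4 kcal/mol too high. How good is such an estimate across the card? Its own test returns a mean absolute error of 4.1 kcal/mol for the card's own estimate of the barrier in electronic energy (the median of the other members), each member left out in turn. Also, for 32% of the members the left-out estimate lies within two kcal/mol of the calculated barrier.

Last, this reaction's own numbers. For the swap of the two groups the calculation finds a barrier of 82.3 kcal/mol in electronic energy above the minimum at the reactant end of the path at ωB97M-V/def2-TZVP//B3LYP-D3(BJ)/def2-SVP in the gas phase. Between the two ends of the path I note a reaction energy of -4.9 kcal/mol in electronic energy between the minima at the two ends of the path at ωB97M-V/def2-TZVP//B3LYP-D3(BJ)/def2-SVP in the gas phase.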